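Which bonds have to be made and broken in `CC[C:3]#[N+:9][CH-:6][C:8](C)=[O:7]>>CC[c:3]1[n:9][cH:6][c:8](C)[o:7]1`? The step drawn here, read from left to right, is a ring closure of a C-acyl nitrile ylide to an oxazole. One bond has to be made, C3-O7, and none has to be broken. What does the open chain look like as drawn? C3 carries the ethyl group and is triply bonded to N9, which bears the formal positive charge. N9 is joined to C6, a carbon with one hydrogen and the formal negative charge. C6 is joined to C8, which carries the methyl group and is double-bonded to O7. And what is new in the product? You get an uncharged five-membered ring, closed by C3-O7. C3 now bears O7 alongside its ethyl group, and C3-N9 is a double bond. C6-C8 rises to a double bond, and C8-O7 drops to a single bond. Counted from the reactant at its lowest located minimum: electronic energies, gas phase, geometries from B3LYP-D3(BJ)/def2-SVP throughout. 1.6 kcal/mol at B3LYP-D3(BJ)/def2-SVP, 0.7 kcal/mol at ωB97M-V/def2-TZVP: this step's barrier moves by -0.9 kcal/mol between the two. In its class 53 steps are computed alike, median move -1.0 kcal/mol; the middle eight tenths reach from -2.0 kcal/mol to -0.1 kcal/mol: this step lies inside that span. For a next step computed alike expect the barrier at ωB97M-V/def2-TZVP within 1.0 kcal/mol of its barrier at B3LYP-D3(BJ)/def2-SVP plus the class's median: no fewer than eight of ten counted steps lay within the allowance. On this step itself the barrier at B3LYP-D3(BJ)/def2-SVP lies 0.9 kcal/mol from the one at ωB97M-V/def2-TZVP; the median added brings it to 0.6 kcal/mol, 0.1 kcal/mol away: within the allowance. This step is itself among the 53 steps counted.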